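What can be known before any calculation? A forecaster of this step has the drawn structures to go on, while the energies and lengths of the calculation stay hidden from it. The drawing is this: `CC/[CH:1]=[N+:4](/C)[CH2-:8].COC(=O)C[C:9]#[CH:7]>>CC[C@H:1]1[N:4](C)[CH2:8][CH:7]=[C:9]1CC(=O)OC`.

As drawn, from left to right, this step is a 1,3-dipolar cycloaddition of an azomethine ylide to an alkyne.

Partner A is `[CH2-:8]/[N+:4](C)=[CH:1]\CC`, which bears C1, N4 and C8, and partner B is `[CH:7]#[C:9]CC(=O)OC`, which bears C7 and C9.

What does the drawing itself settle? In partner A, N4 carries a methyl group and the formal positive charge, and it stands between two carbons. C1 bears an ethyl group, and C8 is a methylene end with the formal negative charge. In partner B, C7 is the terminal carbon of the triple bond, and C9 bears a methylene group that leads to the ester group. C1-C9 and C8-C7 form, and the ring that closes holds five atoms: C1, N4, C8, C7 and C9. The product has its double bond between C7 and C9, and C1-N4 drops from a double to a single bond.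

The rest has to be reasoned. The forecaster reasoned that partner A would be reactive, with no stabilizing acceptor on it. It reasoned that partner B would be essentially unactivated, since the ester group could not conjugate with the triple bond from one methylene away. Bringing two molecules together should cost translational and rotational freedom, and that loss should raise the free energy of activation. The forecaster reasoned that substituents and orbital coefficients would set the two contact lengths. C1-C9 should be the longer contact because it joins the two more substituted termini, and C8-C7 should be the shorter one. The forecaster argued that two new sigma bonds would be gained for one pi bond and the delocalization of partner A. The step should therefore release a great deal of energy, and its transition state should come early.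

Now the tests, and a height needs a convention first: unless something else is named, an energy here is a free energy (low modes after Grimme, 1 atm) at ωB97M-V/def2-TZVP on geometries from B3LYP-D3(BJ)/def2-SVP in the gas phase and a barrier is counted from the separated molecules. How high is the climb? The calculation gives a barrier that comes to 15.8 kcal/mol in free energy (low modes after Grimme, 1 atm) above the separated molecules at ωB97M-V/def2-TZVP//B3LYP-D3(BJ)/def2-SVP in the gas phase. The blind forecast of 21.0 kcal/mol for the barrier in free energy (low modes after Grimme, 1 atm) above the separated molecules at ωB97M-V/def2-TZVP//B3LYP-D3(BJ)/def2-SVP in the gas phase was 5.2 kcal/mol too high.

And the whole step, from one end to the other? Next comes a -67.3 kcal/mol reaction energy in free energy (low modes after Grimme, 1 atm) between the separate, relaxed molecules of the two sides at ωB97M-V/def2-TZVP//B3LYP-D3(BJ)/def2-SVP in the gas phase.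

Is there anything between the two ends? The path has a single stage, and its saddle point has a single imaginary frequency of 302i cm-1.

Which contact is the tighter there? The optimised structure has C1-C9 measuring 2.55 Å at the transition state. The forecast of 2.38 Å for C1-C9 was 0.17 Å too short. The other contact is C8-C7 measuring 2.46 Å. The forecast of 2.18 Å for C8-C7 was 0.28 Å too short. Set side by side, C8-C7 at the transition state, 2.46 Å, is shorter than C1-C9, 2.55 Å. Where do these contacts finish? The ring ends up with C1-C9 measuring 1.52 Å at the product end of the path and C8-C7 measuring 1.50 Å.

What does it cost to bring each partner into its saddle-point shape? Here the electronic distortion energy of partner A at B3LYP-D3(BJ)/def2-SVP in the gas phase, 6.6 kcal/mol, and that of partner B, 7.1 kcal/mol, are about the same. Against that cost stands an electronic interaction energy of -17.9 kcal/mol between the two distorted partners at the transition state at B3LYP-D3(BJ)/def2-SVP in the gas phase.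

Which pair of orbitals has the narrower spacing? In the separated partners, the gap from the HOMO of partner A to the LUMO of partner B at B3LYP-D3(BJ)/def2-SVP, 4.1 eV, is smaller than the gap from the HOMO of partner B to the LUMO of partner A at B3LYP-D3(BJ)/def2-SVP, 7.3 eV.

Charge and bond order need a definition before they can be read: bond orders are Wiberg bond orders in the IAO basis and charges are IAO charges, at B3LYP-D3(BJ)/def2-SVP. Which way has charge moved? Partner A has given up 0.15 e of charge at the transition state, and partner B has taken up 0.15 e of charge at the transition state.

What remains of the bonds already drawn? The saddle point has C1-N4 with a bond order of 1.33 at the transition state, C8-N4 with a bond order of 1.33 and C9-C7 with a bond order of 2.63. And how far have the new bonds come? In the same structure stand C1-C9 with a bond order of 0.19 and C8-C7 with a bond order of 0.23. The two forming bonds have made 19% of their change in bond order on average. The blind forecast that the transition state would be early holds: this is an early transition state.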